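Trace the step `N#CC/[CH:8]=[S+:5]/[O-:3].C[C:4]#[C:2]Br>>C[C:4]1=[C:2](Br)[C@H:8](CC#N)[S:5][O:3]1` from its reactants to its product, and state how high its barrier is.

Two bonds have to be made, C8-C2 and O3-C4, and none has to be broken outright. In the sulfine `N#CC/[CH:8]=[S+:5]/[O-:3]`, C8 is the carbon that bears the cyanomethyl group and one hydrogen, S5 is the sulfur with the formal positive charge, and O3 is the oxygen with the formal negative charge. In the alkyne `C[C:4]#[C:2]Br`, C2 carries the bromine and C4 carries the methyl group. The drawing therefore joins the bromine-bearing carbon to the sulfine carbon, and the methyl-bearing carbon to the oxygen. C8-S5 is drawn as a double bond in the sulfine and drops to a single bond. C2-C4 is drawn as a triple bond in the alkyne and appears as a double bond on the product side. S5 keeps its links to C8 and O3, so the new ring is closed by the three atoms C8, S5 and O3 of the sulfine and the two atoms C2 and C4 of the alkyne.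

The product `C[C:4]1=[C:2](Br)[C@H:8](CC#N)[S:5][O:3]1` is a ring of five atoms with sulfur and oxygen side by side, and it carries no formal charges. It has a stereocentre at C8, which is bonded to S5, C2, the cyanomethyl group and hydrogen. The bromine and the methyl group remain on their carbons, and the cyano group is drawn alike on both sides.

The step drawn here, read from left to right, is a 1,3-dipolar cycloaddition of a sulfine (a thiocarbonyl oxide) to an alkyne.

The path runs in one stage. The charges are IAO charges and the bond orders are of Wiberg's kind, in the IAO basis. Energies are given in electronic energy at B3LYP-D3(BJ)/def2-SVP in the gas phase, unless something else is named, and a barrier is counted from the complex of the two partners.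

On the climb, the pairs to watch are C8 with C2 and O3 with C4. 25% into the stretch of the path in which the bonds change, the electronic energy at B3LYP-D3(BJ)/def2-SVP in the gas phase stands at 15.5 kcal/mol above the complex of the two partners; C8-C2 is 2.42 Å long (bond order 0.19), O3-C4 is 2.33 Å long (0.16).

Where does the transition state lie? The transition state lies at 35% of the stretch of the path in which the bonds change, and judged by how far the bond changes have come, the transition state is early.

How high is it? The climb comes out as a 16.9 kcal/mol barrier in electronic energy above the complex of the two partners at B3LYP-D3(BJ)/def2-SVP in the gas phase, beside a 24.3 kcal/mol barrier in electronic energy above the complex of the two partners at ωB97M-V/def2-TZVP//B3LYP-D3(BJ)/def2-SVP in the gas phase.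

How long are C8-C2 and O3-C4 toward the close of the stretch? 99% into the stretch of the path in which the bonds change, the electronic energy at B3LYP-D3(BJ)/def2-SVP in the gas phase stands at 42.9 kcal/mol below the complex of the two partners; C8-C2 is 1.58 Å long (bond order 0.97), O3-C4 is 1.42 Å long (1.00).

The point at 99% of that stretch is not the path's end: its energy stands 22.2 kcal/mol above the minimum at the product end of the path. The calculation gives a reaction energy of -65.1 kcal/mol in electronic energy between the minima at the two ends of the path at B3LYP-D3(BJ)/def2-SVP in the gas phase. Oxidised sulfur needs a larger basis than def2-SVP. On the same geometries the more reliable ωB97M-V/def2-TZVP gives this step a reaction energy of -56.5 kcal/mol.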